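The bonds to be made and undone can be read by their atom labels in `C=CC[N+:5](=[CH2:6])[O-:1].FC(F)(F)[CH:4]=[CH2:2]>>C=CC[N:5]1[CH2:6][C@H:4](C(F)(F)F)[CH2:2][O:1]1`. As drawn, from left to right, this step is a 1,3-dipolar cycloaddition of a nitrone to an alkene. Two bonds form, C6-C4 and O1-C2. C6-N5 drops to a single bond, and C4-C2 drops to a single bond as well. N5-O1 is drawn as a single bond on both sides of the arrow.

The nitrone is `C=CC[N+:5](=[CH2:6])[O-:1]`. Its nitrogen, N5, carries a formal positive charge and has three neighbours: O1, which carries the formal negative charge; C6, held by the double bond; and the methylene end of an allyl chain. C6 is a bare methylene carbon with two hydrogens. The atoms C6, N5 and O1 are the ones that react in this molecule. The double bond of the allyl chain bears no label and stands unchanged in the product.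

The alkene is `[CH2:2]=[CH:4]C(F)(F)F`, a propene with three fluorines on its end carbon. C4 carries one hydrogen and the trifluoromethyl group, and C2 is a methylene end with two hydrogens. This step joins the methylene carbon C6 of the nitrone to the substituted carbon C4 of the alkene, and the oxygen O1 to the methylene end C2.

The product `C=CC[N:5]1[CH2:6][C@H:4](C(F)(F)F)[CH2:2][O:1]1` has a new five-membered ring of N5, C6, C4, C2 and O1, with nitrogen and oxygen as neighbours. The formal charges are gone, N5 keeps the allyl chain as a neutral ring nitrogen, and C4 is now a stereocentre bearing the trifluoromethyl group and one hydrogen, with its configuration as drawn.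

Counted from the complex of the two partners: electronic energies, gas phase, geometries from B3LYP-D3(BJ)/def2-SVP throughout. The two molecules first bind to a complex that lies 9.2 kcal/mol below them at B3LYP-D3(BJ)/def2-SVP; from the separated molecules the saddle point stands at 1.2 kcal/mol: the barriers here count from the complex, where the climb starts. The depth of the complex is no sharp number here: in a double-zeta basis close partners borrow each other's basis functions, and that lowers both the complex and the transition state by a few kcal/mol against the separated molecules.

This step's barrier reads 10.4 kcal/mol at B3LYP-D3(BJ)/def2-SVP and 13.4 kcal/mol at ωB97M-V/def2-TZVP, a move by +3.0 kcal/mol. Eight of ten of the 386 steps of its class computed alike show a move between +1.4 kcal/mol and +4.1 kcal/mol, with a median of +2.8 kcal/mol: this step lies inside that span. For a next step of this class computed alike: add the class's median to the barrier at B3LYP-D3(BJ)/def2-SVP and allow for 1.4 kcal/mol: in eight of ten or more of these steps the sum lay that near the barrier at ωB97M-V/def2-TZVP. For this step the sum is 13.2 kcal/mol and the barrier at ωB97M-V/def2-TZVP 13.4 kcal/mol: 0.2 kcal/mol apart, within the allowance; with nothing added the two barriers lie 3.0 kcal/mol apart; this step is one of the 386 steps counted.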